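`C[S@H+:3][Si-:8](c1ccco1)c1ccco1`

Si8-H3 has to form and S3-H3 has to break in `C[S@H+:3][Si-:8](c1ccco1)c1ccco1>>C[S:3][SiH:8](c1ccco1)c1ccco1`.

As drawn, from left to right, this step is a shift of a hydrogen from sulfur to silicon in the Lewis adduct of a silylene with a single thiol molecule, the second half of the insertion into the S-H bond, computed in the gas phase.

I read the left side of the drawing. S3 has three neighbours: the methyl carbon, H3 and Si8. It bears a formal plus charge. Si8 also has three neighbours: S3 and two furan rings. Each ring is joined through the ring carbon next to its oxygen. Si8 bears a formal minus charge and has no hydrogen on this side.

Now I read the right side. Si8 has four neighbours: S3, the former H3 and the two rings. S3 has two neighbours: the methyl carbon and Si8. Both formal charges are gone. S3 and Si8 are joined on both sides as drawn. The two furan rings are drawn alike on both sides, each with five ring atoms, and I leave them alone. So H3 is the one atom that changes its partner. That settles my reading of the structures, and I commit to following H3 from S3 to Si8.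

I fix my terms before I use any energy. The level is B3LYP-D3(BJ)/def2-SVP in the gas phase, the energies are given in electronic energy and a barrier is counted from the minimum at the reactant end of the path, unless something else is named. By bond order is meant the Wiberg bond order in the IAO basis.

I watch H3 with its two partners, S3 and Si8. Once 27% of the stretch of the path in which the bonds change lies behind, the electronic energy at B3LYP-D3(BJ)/def2-SVP in the gas phase has come to 11.8 kcal/mol above the minimum at the reactant end of the path; Si8-H3 measures 2.03 Å (bond order 0.16), S3-H3 measures 1.39 Å (0.81).

I stay with H3 and go looking for the summit. Where does the transition state lie? The transition state comes at 66% of the stretch of the path in which the bonds change.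

What do Si8-H3 and S3-H3 look like at that point? Once 66% of the stretch of the path in which the bonds change lies behind, the electronic energy at B3LYP-D3(BJ)/def2-SVP in the gas phase has come to 16.5 kcal/mol above the minimum at the reactant end of the path; Si8-H3 measures 1.63 Å (bond order 0.57), S3-H3 measures 1.67 Å (0.40).

How high is the barrier? The calculation gives a barrier of 16.5 kcal/mol at B3LYP-D3(BJ)/def2-SVP in the gas phase, in electronic energy, above the minimum at the reactant end of the path. Beside it stands a barrier of 19.7 kcal/mol at ωB97M-V/def2-TZVP//B3LYP-D3(BJ)/def2-SVP in the gas phase, in electronic energy, above the minimum at the reactant end of the path.

Is this transition state early or late? Early or late is judged here by the bond orders: on average the two forming and breaking bonds have come 63% of their way at the transition state (early under 40%, late over 60%), which makes it late; the place on the way, in per cent of the stretch, is a second measure.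

I note the shape of the path as a plain fact. Along the path the bonds change in one stage.

I go on along the path and look again at H3, S3 and Si8. Once 96% of the stretch of the path in which the bonds change lies behind, the electronic energy at B3LYP-D3(BJ)/def2-SVP in the gas phase has come to 11.6 kcal/mol above the minimum at the reactant end of the path; Si8-H3 measures 1.51 Å (bond order 0.84), S3-H3 measures 2.03 Å (0.12).

The point at 96% of that stretch is not the path's end: its energy stands 52.8 kcal/mol above the minimum at the product end of the path. For the whole step the calculation finds a -41.2 kcal/mol reaction energy at B3LYP-D3(BJ)/def2-SVP in the gas phase, in electronic energy, between the minima at the two ends of the path.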